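`CO/[CH:1]=[CH:4]/[CH:6]=[CH2:7].C[C:9](C=O)=[CH2:3]`

The question is how the group on C1 of the diene alters the barrier of this cycloaddition across five members, and which other quantities can be set beside that barrier.

In the methoxy member, drawn as `CO/[CH:1]=[CH:4]/[CH:6]=[CH2:7].C[C:9](C=O)=[CH2:3]>>CO[C@H:1]1[CH:4]=[CH:6][CH2:7][C@@:9](C)(C=O)[CH2:3]1`, C1 of the diene `[CH2:7]=[CH:6]/[CH:4]=[CH:1]/OC` bears the methoxy group and C7 is a bare methylene end. C4 and C6 between them carry only hydrogen. The dienophile `[CH2:3]=[C:9](C)C=O` is common to all five: C3 is its methylene end, and C9 bears a methyl group and a formyl group. The other four dienes are `[CH2:7]=[CH:6]/[CH:4]=[CH:1]/[N+](=O)[O-]`, `[CH2:7]=[CH:6]/[CH:4]=[CH:1]/SC`, `[CH2:7]=[CH:6]/[CH:4]=[CH:1]/Br` and `[CH2:7]=[CH:6]/[CH:4]=[CH:1]/C(F)(F)F`, with the nitro, methylthio, bromo and trifluoromethyl group on C1.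

In every member C7-C9 forms and C1-C3 forms, so the reacting atoms make a ring of six atoms at the transition state. C4-C1, C7-C6 and C9-C3 each drop to a single bond, and C6-C4 rises to a double bond. The varying group thus sits directly on a reacting atom, the one that C3 attaches to. As drawn, the methoxy and methylthio groups join C1 through oxygen and sulfur, each of which bears a methyl group. The nitro group joins C1 through a nitrogen with a formal positive charge. The bromo group is a single atom, and the trifluoromethyl group joins C1 through a carbon bearing three fluorines.

The forecaster reasoned that the ranking would be set by how the group on C1 changed the filled orbital of the diene. It expected that lone pairs conjugated into the diene would raise that orbital and shrink the gap to the empty orbital of the dienophile. The forecaster expected the lowest barrier for the methylthio member because the sulfur lone pair would lie higher in energy than that of oxygen. The methoxy member should come just above it because inductive withdrawal would partly offset its donation. Bromine would conjugate poorly and pull inductively, and it should therefore fall in the middle. The trifluoromethyl group should withdraw without conjugation and raise the barrier. The forecaster judged that the nitro group would give the worst orbital match with the dienophile and the highest barrier of all.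

Before any energy is quoted, note that energies are given in electronic energy at ωB97M-V/def2-TZVP//B3LYP-D3(BJ)/def2-SVP in the gas phase and a barrier is counted from the separated molecules, unless something else is named. On the ranking of the five barriers, the blind forecast that the barriers would rise in the order the methylthio member, the methoxy member, the bromo member, the trifluoromethyl member and the nitro member does not hold: in rising order of the barrier in electronic energy above the separated molecules at ωB97M-V/def2-TZVP//B3LYP-D3(BJ)/def2-SVP in the gas phase: the nitro member, 19.7 kcal/mol, and the methylthio member, 19.9 kcal/mol, and the trifluoromethyl member, 20.1 kcal/mol, and the bromo member, 20.4 kcal/mol, about the same; the methoxy member, 21.5 kcal/mol. Across the series the calculation gives a range of 1.8 kcal/mol between the lowest and the highest value of the barrier in electronic energy above the separated molecules at ωB97M-V/def2-TZVP//B3LYP-D3(BJ)/def2-SVP in the gas phase in the series.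

The first quantity to set beside the barriers is the energy of ring closure. Closing the ring to `CO[C@H]1C=CC[C@@](C)(C=O)C1` gives a reaction energy of -39.0 kcal/mol in electronic energy between the separate, relaxed molecules of the two sides at ωB97M-V/def2-TZVP//B3LYP-D3(BJ)/def2-SVP in the gas phase for the methoxy member. The closure to `C[C@]1(C=O)CC=C[C@@H]([N+](=O)[O-])C1` carries a reaction energy of -43.5 kcal/mol in electronic energy between the separate, relaxed molecules of the two sides at ωB97M-V/def2-TZVP//B3LYP-D3(BJ)/def2-SVP in the gas phase for the nitro member. Next comes a reaction energy of -41.2 kcal/mol in electronic energy between the separate, relaxed molecules of the two sides at ωB97M-V/def2-TZVP//B3LYP-D3(BJ)/def2-SVP in the gas phase for the methylthio member. Then stands a reaction energy of -44.7 kcal/mol in electronic energy between the separate, relaxed molecules of the two sides at ωB97M-V/def2-TZVP//B3LYP-D3(BJ)/def2-SVP in the gas phase for the bromo member. The remaining closure carries a reaction energy of -44.3 kcal/mol in electronic energy between the separate, relaxed molecules of the two sides at ωB97M-V/def2-TZVP//B3LYP-D3(BJ)/def2-SVP in the gas phase for the trifluoromethyl member.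

The second quantity concerns the bonds themselves, and by bond order is meant the Wiberg bond order in the IAO basis, at B3LYP-D3(BJ)/def2-SVP. The transition state is early in all five members. The two labels to watch are C7-C9 and C1-C3. In the calculation, C7-C9 stands at 29% of its change in bond order at the transition state of the methoxy member, and C1-C3 stands at 46% of its change in bond order. Put as one figure, the two forming bonds have made 37% of their change in bond order on average. Next, C7-C9 stands at 25% of its change in bond order at the transition state of the nitro member, and C1-C3 stands at 44% of its change in bond order. Then C7-C9 stands at 27% of its change in bond order at the transition state of the methylthio member, and C1-C3 stands at 45% of its change in bond order. The bromine-bearing diene gives the next pair: C7-C9 stands at 24% of its change in bond order at the transition state of the bromo member, and C1-C3 stands at 44% of its change in bond order. Finally, C7-C9 stands at 22% of its change in bond order at the transition state of the trifluoromethyl member, and C1-C3 stands at 45% of its change in bond order. C1-C3 is further along than C7-C9 at the transition state of the trifluoromethyl member.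

How evenly do the two new bonds change? The optimised structures show a synchronicity of 0.77 at the transition state of the methoxy member, a synchronicity of 0.73 at the transition state of the nitro member and a synchronicity of 0.76 at the transition state of the methylthio member. The remaining pair of members shows a synchronicity of 0.71 at the transition state of the bromo member and a synchronicity of 0.66 at the transition state of the trifluoromethyl member.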